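Begin with what the forecaster could see: the structures and the bonds that change, and not one number from the calculation. You get the same view, the reaction as drawn: `C(NC(c1cc(-c2cc([c:3]([cH:6][cH:4]2)OC)S(N2CCOCC2)(=O)=O)[nH]n1)=O)c1ccc(Cl)cc1.[C:7](F)(F)F>>c1(Cl)ccc(CNC(=O)c2cc([nH]n2)C2=CC(=[C:3]([C@@H:6]([C:7](F)(F)F)[CH:4]2)OC)S(=O)(N2CCOCC2)=O)cc1`.

As drawn, the step is an attack of a small carbon radical at a ring carbon of a six-membered aromatic ring.

What can you read off the drawing? On the ring, C3 bears the methoxy group and its other neighbour, away from C6, bears the sulfonyl group. C6 bears a hydrogen and lies between C3 and C4. The ring carbon bonded to C4 carries a pyrazole ring. The trifluoromethyl radical brings C7. One bond forms, C6-C7, and no bond breaks. In the product, C6 holds both C7 and its hydrogen.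

What would the forecaster make of this? It pictured a strongly electrophilic carbon radical that would attack C6. It reasoned that the methoxy group on C3 would stabilise the developing radical through its lone pair. It also expected that group to donate electron density toward the incoming radical, and it judged that this polar charge transfer should lower the barrier. The forecaster thought the sulfonyl group would raise the barrier slightly through inductive withdrawal. The forecaster argued that weak long-range attraction between the fragments should help as well. The forecaster concluded that the two groups would partly offset each other.

How long should the forming bond be? The forecaster expected a clearly exothermic step, because the new bond to the fluorinated carbon should be strong. It reasoned that the transition state should be early, with C7 far from C6. The forecaster inferred that the forming bond would be long.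

Now the calculation. For everything that comes now, counting starts at the isolated molecules, with gas-phase electronic energy. OrbMol v2 (a neural network potential) provided geometries and energies.

How high is the step? The climb comes out as a barrier of 2.8 kcal/mol. The blind guess of 3.0 kcal/mol for the barrier proved 0.2 kcal/mol too high. A single starting conformer stands behind the barrier.

For the whole step you have a -21.2 kcal/mol reaction energy, between the separate, relaxed molecules of the two sides.

What about the ring around the attacked carbon? On the methoxy side you find a C3-C6 length of 1.39 Å at the path's start, C3-C6 measuring 1.42 Å at the transition state and C3-C6 measuring 1.50 Å at the path's end. On the other side, the calculation returns a C6-C4 length of 1.38 Å at the reactant end of the path, C6-C4 measuring 1.41 Å in the transition structure and C6-C4 measuring 1.50 Å at the end of the path.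

And the new bond? You find a C6-C7 length of 1.54 Å at the product end of the path, beside a C6-C7 distance of 2.18 Å in the transition state. The guess of 2.32 Å for C6-C7 turned out 0.14 Å too long. The potential imitates ωB97M-V with def2-TZVPD. To agree with DFT on like steps, the energy of the separated reactants was raised by four tenths of a kcal/mol.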